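`CC(=O)OC[C:1](=[C:8]=[O:2])[C:9](C)=[O:5].C[C:3]#[CH:6]>>CC(=O)OC[c:1]1[c:8](=[O:2])[cH:6][c:3](C)[o:5][c:9]1C` is the acetoxymethyl member, and `COC[C:1](=[C:8]=[O:2])[C:9](C)=[O:5].C[C:3]#[CH:6]>>COC[c:1]1[c:8](=[O:2])[cH:6][c:3](C)[o:5][c:9]1C` is the methoxymethyl member. Taken from left to right as drawn, the one reaction is a [4+2] cycloaddition of an alpha-oxoketene with an alkyne to a 4H-pyran-4-one and so is the other.

Single change between the two structures: the group on C1, which is acetoxymethyl in the acetoxymethyl member and methoxymethyl in the methoxymethyl member. The oxygen of that group carries an acetyl group in the one and a methyl group in the other. Left-hand side, both members: two separate molecules. In the ketene, C1 is double-bonded to C8, C8 is double-bonded to O2, and C1 also holds the carbonyl carbon C9 with its oxygen O5. In the alkyne, C3 is triple-bonded to C6 and carries a methyl group. Right-hand side: one molecule with a six-membered ring. Two new bonds, O5-C3 and C8-C6, close it, and the ring runs C1, C8, C6, C3, O5, C9. O5-C9 drops to a single bond, and so does C1-C8. C9-C1 rises to a double bond. The triple bond C3-C6 is gone, and a double bond stands there on the right. On both sides the changed group sits on C1, next to C8, which takes one of the new bonds. On the right, C1 stands in the ring between C8 and C9. The atoms that differ lie further off, beyond the group's methylene carbon and its oxygen.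

For both members the reaction energy is taken between the separate, relaxed molecules of the two sides, right-hand side less left-hand side; the four numbers rest on the structures optimised in the gas phase; neither the kind of energy nor the level changes: each number is an electronic reaction energy at B3LYP-D3(BJ)/def2-SVP; reaction energies are ranked with their signs, the more negative being the lower, and not ranked at 1.0 kcal/mol or less apart. In the gas phase the acetoxymethyl member shows a reaction energy of -63.8 kcal/mol, the methoxymethyl member one of -64.9 kcal/mol; the methoxymethyl member's reaction energy is the lower of the two, by 1.1 kcal/mol. The reaction energies in a conductor-like polarizable continuum model of acetonitrile are -62.9 kcal/mol (the acetoxymethyl member) and -63.6 kcal/mol (the methoxymethyl member), 0.7 kcal/mol from each other: no lower member is named. The methoxymethyl member's reaction energy less the acetoxymethyl member's equals the energy of an exchange on paper, in which the methoxymethyl member's reaction runs forwards and the acetoxymethyl member's backwards. The acetoxymethyl member's reaction energy shifts by +0.9 kcal/mol between the gas phase and the conductor-like model of acetonitrile; the methoxymethyl member's shifts by +1.3 kcal/mol; with its sign, the difference is -1.1 kcal/mol before and -0.7 kcal/mol after the change, 0.4 kcal/mol apart. From 229 reactions of this class 333 pairs were formed and counted: signs aside, the median is 0.9 kcal/mol for a reaction energy's shift and 0.4 kcal/mol for a difference's change, and 1.1 kcal/mol bounds the change in eight pairs out of ten; a lower member can be named in the gas phase in 217 pairs: in the conductor-like model of acetonitrile the same member is lower in 196, the other in 1, and the call is too close in 20; that count includes this pair. On a further pair from this class, no correction is applied: the difference in the gas phase is taken over in the conductor-like model of acetonitrile, and eight times out of ten that misses by 1.1 kcal/mol or less; the ranking is kept in 196 of 217 ranked pairs; one reaction energy alone shifts by 0.9 kcal/mol in the median, at least double the 0.4 kcal/mol of a difference; agreement between the two settings is counted; the accuracy of the continuum model is a separate matter. In this pair the difference changes by 0.4 kcal/mol, within the rule's 1.1 kcal/mol; and a ranking is possible in the gas phase (the methoxymethyl member lower) but not in the conductor-like model of acetonitrile.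

How often such an estimate holds was counted on some computed cases of the class; for further cases it may hold less often.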